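`Cl[C:7]1=[CH:6]C[CH:8]=[CH:3]1.FC[CH:2]=[O:9]`

Read off the drawing first: the chlorine sits on C7, right beside the diene end C6, and the fluoromethyl group sits on the carbonyl carbon C2, whose oxygen is O9. The step as drawn: `Cl[C:7]1=[CH:6]C[CH:8]=[CH:3]1.FC[CH:2]=[O:9]>>FC[C@@H:2]1[C@H:6]2C[C@H:8]([CH:3]=[C:7]2Cl)[O:9]1`. The diene lies in a five-membered ring, with a methylene carbon joining C6 and C8.

As drawn, from left to right, this step is a hetero-Diels-Alder reaction of a diene with a heterodienophile.

Two bonds form, C6-C2 and C8-O9. C7-C3 rises to a double bond. C6-C7 drops to a single bond, C3-C8 drops to a single bond and C2-O9 drops to a single bond. The saddle point is endo, and its reacting atoms form a ring of six atoms.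

How high should the climb be? The forecaster reasoned that a carbonyl should be a weaker dienophile than an alkene because its polar pi bond would match a simple diene poorly. The fluoromethyl group was expected to make C2 more electrophilic and trim the barrier somewhat. The chlorine on C7 was expected to slow the addition slightly. For the overall step, two pi bonds becoming two sigma bonds should release energy. The forecaster expected the strong carbon-oxygen pi bond to be repaid only in part by the new sigma bond of the oxygen-bridged bicycle.

Before any number, the convention: unless something else is named, barriers are counted from the separated molecules and given in electronic energy, in the gas phase, at ωB97M-V/def2-TZVP//B3LYP-D3(BJ)/def2-SVP. The calculation arrives at a barrier of 15.7 kcal/mol above the separated molecules, in electronic energy at ωB97M-V/def2-TZVP//B3LYP-D3(BJ)/def2-SVP in the gas phase. On the height of the climb, the blind forecast of 25.0 kcal/mol for the barrier in electronic energy above the separated molecules at ωB97M-V/def2-TZVP//B3LYP-D3(BJ)/def2-SVP in the gas phase came out 9.3 kcal/mol too high.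

Now the kinds of energy, one at a time. Zero-point energy comes next, giving a barrier of 18.5 kcal/mol above the separated molecules, in electronic energy with zero-point energy at ωB97M-V/def2-TZVP//B3LYP-D3(BJ)/def2-SVP in the gas phase. Enthalpy gives a barrier of 17.4 kcal/mol above the separated molecules, in enthalpy at ωB97M-V/def2-TZVP//B3LYP-D3(BJ)/def2-SVP in the gas phase. The harmonic treatment yields a barrier of 32.2 kcal/mol above the separated molecules, in free energy (harmonic, 1 atm) at ωB97M-V/def2-TZVP//B3LYP-D3(BJ)/def2-SVP in the gas phase.

A further treatment takes each vibration's entropy between that of a harmonic oscillator and that of a free rotor, and the softer the vibration, the closer to the rotor.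

Treated that way, the saddle point has a barrier of 32.2 kcal/mol above the separated molecules, in free energy (low modes after Grimme, 1 atm) at ωB97M-V/def2-TZVP//B3LYP-D3(BJ)/def2-SVP in the gas phase. With the standard state changed, the harmonic modes give a barrier of 30.3 kcal/mol above the separated molecules, in free energy (harmonic, 1 M) at ωB97M-V/def2-TZVP//B3LYP-D3(BJ)/def2-SVP in the gas phase. The Grimme modes on that same standard state give a barrier of 30.3 kcal/mol above the separated molecules, in free energy (low modes after Grimme, 1 M) at ωB97M-V/def2-TZVP//B3LYP-D3(BJ)/def2-SVP in the gas phase.

On to the level of theory. Keeping the structures of the saddle point and of the minima on both sides as B3LYP-D3(BJ)/def2-SVP gave them, the barrier in electronic energy above the separated molecules in the gas phase is 10.9 kcal/mol at B3LYP-D3(BJ)/def2-SVP, 14.7 kcal/mol at M06-2X/6-311+G(d,p), 16.2 kcal/mol at M06-2X/def2-TZVP, 18.5 kcal/mol at ωB97X-D/def2-TZVP and 15.7 kcal/mol at ωB97M-V/def2-TZVP. Shift by shift, with B3LYP-D3(BJ)/def2-SVP as the reference, M06-2X/6-311+G(d,p)//B3LYP-D3(BJ)/def2-SVP gives a barrier, counted from the separated molecules, that is 3.8 kcal/mol higher, in electronic energy in the gas phase. Next in the same comparison, with B3LYP-D3(BJ)/def2-SVP as the reference, M06-2X/def2-TZVP//B3LYP-D3(BJ)/def2-SVP gives a barrier, counted from the separated molecules, that is 5.3 kcal/mol higher, in electronic energy in the gas phase. And for the remaining functional, with B3LYP-D3(BJ)/def2-SVP as the reference, ωB97X-D/def2-TZVP//B3LYP-D3(BJ)/def2-SVP gives a barrier, counted from the separated molecules, that is 7.6 kcal/mol higher, in electronic energy in the gas phase.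

Where does the step lead? The step shows a reaction energy that comes to -10.5 kcal/mol between the minima at the two ends of the path, in electronic energy at ωB97M-V/def2-TZVP//B3LYP-D3(BJ)/def2-SVP in the gas phase. It also shows a reaction energy that comes to -6.9 kcal/mol between the minima at the two ends of the path, in electronic energy at B3LYP-D3(BJ)/def2-SVP in the gas phase. The step carries a reaction energy that comes to -15.4 kcal/mol between the separate, relaxed molecules of the two sides, in electronic energy at ωB97M-V/def2-TZVP//B3LYP-D3(BJ)/def2-SVP in the gas phase. The blind forecast of -13.0 kcal/mol for the reaction energy in electronic energy between the separate, relaxed molecules of the two sides at ωB97M-V/def2-TZVP//B3LYP-D3(BJ)/def2-SVP in the gas phase came out 2.4 kcal/mol too high.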